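`COC(OC)[C:6]1=[CH:5][C@@H:4](C)[N:7]=[N:9][CH2:3]1`

Notes on one step, written so I can redo it from the structures alone. Start with what sits where. The reactant is a six-membered ring holding two adjacent nitrogens. In that ring, N7 and N9 are joined by a double bond. C6 carries the dimethoxymethyl group and is double-bonded to C5, which bears one hydrogen. The two oxygens of that group stand on the carbon attached to C6, so neither oxygen touches the ring. C4 stands next to C5, carries the methyl group and is bonded to N7. C3 is a plain methylene between C6 and N9. So each nitrogen is tied to a carbon right next to the ring double bond, one carbon with a methyl group and one without.

The step as drawn is `COC(OC)[C:6]1=[CH:5][C@@H:4](C)[N:7]=[N:9][CH2:3]1>>COC(OC)[C:6](/[CH:5]=[CH:4]/C)=[CH2:3].[N:7]#[N:9]`.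

As drawn, from left to right, this step is a retro-Diels-Alder loss of dinitrogen from a 3,6-dihydropyridazine to a diene.

Now read the two sides against each other. The right side holds two molecules, the open-chain diene and dinitrogen. C4-N7 and C3-N9 break, so both nitrogens leave as one molecule. N9-N7 rises to a triple bond. C4-C5 rises to a double bond, C6-C3 rises to a double bond, and C5-C6 drops to a single bond.

Next, what one would expect from the structures. The forecaster expected C4-N7 to run ahead of C3-N9. Radical or cationic character building at C4 should be stabilised by the methyl group and the neighbouring double bond. C3 should lack the methyl help. The forecaster pictured a single concerted event with both bonds stretching in one transition state and no diradical intermediate. The step should release a lot of energy, and the transition state should therefore be early. The forecaster also guessed a value for the barrier, and it reasoned that allylic and methyl assistance should keep the value at the lower end of its range.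

Now along the path, from the reactant end. First the convention for everything that comes: barriers are counted from the minimum at the reactant end of the path; unless something else is named they are given in electronic energy, in the gas phase, at B3LYP-D3(BJ)/def2-SVP. By bond order is meant the Wiberg bond order in the IAO basis. At each point there are three things to look at: the place in the stretch, the energy, and the two carbon-nitrogen bonds with their bond orders.

3% into the stretch of the path in which the bonds change, the electronic energy at B3LYP-D3(BJ)/def2-SVP in the gas phase stands at 2.6 kcal/mol above the minimum at the reactant end of the path; C4-N7 is 1.61 Å long (bond order 0.85), C3-N9 is 1.56 Å long (0.90).

Where does the transition state lie? The transition state comes at 27% of the stretch of the path in which the bonds change. On its position, the blind forecast that the transition state would be early holds: judged by how far the bond changes have come, the transition state is early.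

How high does the path go? The climb comes out as an 8.2 kcal/mol barrier in electronic energy above the minimum at the reactant end of the path at B3LYP-D3(BJ)/def2-SVP in the gas phase. Beside it stands an 11.8 kcal/mol barrier in electronic energy above the minimum at the reactant end of the path at ωB97M-V/def2-TZVP//B3LYP-D3(BJ)/def2-SVP in the gas phase. The blind forecast of 26.0 kcal/mol for the barrier in electronic energy above the minimum at the reactant end of the path at B3LYP-D3(BJ)/def2-SVP in the gas phase lies 17.8 kcal/mol over the calculated value.

Past the saddle point, the thing to look at is what remains of the two carbon-nitrogen bonds, and where the energy stands by then.

51% into the stretch of the path in which the bonds change, the electronic energy at B3LYP-D3(BJ)/def2-SVP in the gas phase stands at 0.6 kcal/mol below the minimum at the reactant end of the path; C4-N7 is 2.09 Å long (bond order 0.25), C3-N9 is 2.04 Å long (0.28). The point at 51% of that stretch is not the path's end: its energy stands 31.8 kcal/mol above the minimum at the product end of the path. The calculation gives a reaction energy in electronic energy between the minima at the two ends of the path at B3LYP-D3(BJ)/def2-SVP in the gas phase that comes to -32.4 kcal/mol.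

Do the two carbon-nitrogen bonds change together or one after the other? C4-N7 is half changed at 33% of the stretch of the path in which the bonds change, and C3-N9 is half changed at 36% of that stretch. The blind forecast that C4-N7 would change before C3-N9 along the path stays open: the calculation does not settle it. For the shape of the path, the forecast that the path would run in one stage holds: along the path the bonds change in one stage.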